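How do I read this step from its structures, and how high is its barrier? Take the groups at the reacting atoms straight from the drawing: `CC(=O)[CH:4]=[N+:2]=[N-:1].C1CC[C:9](=[S:8])C1>>CC(=O)[C@H:4]1[N:2]=[N:1][C:9]2(CCCC2)[S:8]1`. As drawn, from left to right, this step is a 1,3-dipolar cycloaddition of a diazo compound to a thiocarbonyl group. In the diazo compound, C4 bears an acetyl group and one hydrogen, and it is doubly bonded to N2. N2 carries the positive formal charge and N1, the terminal nitrogen, carries the negative one. In the other molecule, S8 is doubly bonded to C9, and C9 is a member of a saturated five-membered carbon ring, with a methylene group on each side of it. Now the changes. Two bonds form: C4-S8 joins the carbon end of the diazo unit to sulfur, and N1-C9 joins its terminal nitrogen to the thiocarbonyl carbon. C4-N2 drops to a single bond, and S8-C9 drops to a single bond. The product has a new five-membered ring of C4, N2, N1, C9 and S8, and its nitrogens bear no formal charge. C4 now bears the acetyl group, its hydrogen, N2 and S8, and it is a stereocentre. C9 bears N1, S8 and its two methylene neighbours, and it is the spiro atom shared by the two rings. The two barriers told here count from the separated molecules; in this class two molecules meet at the saddle point; all at B3LYP-D3(BJ)/def2-SVP, geometries and harmonic frequencies too, as ideal gases at 298.15 K and 1 atm each. Zero-point energy, thermal enthalpy and entropy all change on the way up; the first two changes, and minus the temperature times the third, make the electronic barrier a free energy of activation. In electronic energy the barrier is 7.0 kcal/mol, in free energy 21.2 kcal/mol: this step's correction comes to +14.2 kcal/mol. By itself the entropy term is +13.4 kcal/mol: two molecules that moved freely are one unit at the saddle point, and that motion is now vibration. 44 steps of the class are counted: their median correction is +14.4 kcal/mol, and four of five run from +13.7 kcal/mol to +14.9 kcal/mol; this step's correction lies inside that range. To estimate a further step of this class, add 14.4 kcal/mol to its electronic barrier and expect to be within 0.7 kcal/mol, as for at least four in five counted steps. Here: 7.0 kcal/mol plus 14.4 kcal/mol makes 21.4 kcal/mol, against 21.2 kcal/mol computed: 0.2 kcal/mol apart, inside the margin.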